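Put this step on the board and read it with me: `CC(=O)c1cc[c:3]([N:6]=[N+:5]=[N-:8])[n:9]c1>>CC(=O)c1cc[c:3]2[n:6][n:5][n:8][n:9]2c1`. The forecaster's first thought on seeing it was that the terminal azide nitrogen N8 would swing in and bond to the ring nitrogen N9. The step drawn here, read from left to right, is an azide-tetrazole ring closure.

Now read the labels. C3 carries the azide chain through N6, then N5, then N8, and C3 is also bonded to the ring nitrogen N9. One bond is drawn as new, N9-N8, and none breaks. The product has a five-membered ring fused to the six-membered ring, and the acetyl group stays where it was on the six-membered ring.

How would the closure get going? The forecaster pictured the lone pair on N9 attacking the electrophilic end of the azide at N8. The forecaster reasoned that the acetyl group would pull electron density away from N9. That should make the lone pair less available and raise the barrier a little against the same ring lacking the acetyl group. The forecaster also thought that N8 was electron-poor itself, so the closure should stay feasible. The forecaster concluded that the barrier should be high enough to leave the open azide in being and low enough for closure on warming. What about the saddle point? It expected the forming N9-N8 distance to have covered a good part of the way from the open form to the final ring bond. It reasoned that such a distance would mark a central transition state.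

Now turn to the calculation. How does the path run? Along the path the bonds change in one stage.

What do you find at the new bond? The optimised structure has N9-N8 measuring 1.98 Å at the transition state. The forecast of 1.95 Å for N9-N8 is 0.03 Å shorter than the calculated value and counts as a hit. Next comes N9-N8 measuring 1.36 Å at the product end of the path.

By bond order is meant the Wiberg bond order in the IAO basis, by charge the IAO charge, at B3LYP-D3(BJ)/def2-SVP. With that settled, how far have the bonds come by the saddle point? For the new bond you read a bond order of 0.45 for N9-N8 at the transition state, and the two other bonds in play show a bond order of 1.21 for C3-N6 and a bond order of 2.10 for N5-N8. N9-N8 has covered 37% of the way to its product bond order. The blind forecast that the transition state would be central does not hold: this is an early transition state.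

Now for the energies. Fix the convention: unless something else is named, an energy here is an electronic energy at ωB97X-D/def2-TZVP on geometries from B3LYP-D3(BJ)/def2-SVP in the gas phase, and a barrier is counted from the minimum at the reactant end of the path. Set the two ends of the path side by side and you get a reaction energy in electronic energy between the minima at the two ends of the path at ωB97X-D/def2-TZVP//B3LYP-D3(BJ)/def2-SVP in the gas phase that comes to -1.9 kcal/mol. And the climb to the saddle point? The calculation gives a barrier in electronic energy above the minimum at the reactant end of the path at ωB97X-D/def2-TZVP//B3LYP-D3(BJ)/def2-SVP in the gas phase that comes to 22.1 kcal/mol. The blind forecast of 22.0 kcal/mol for the barrier in electronic energy above the minimum at the reactant end of the path at ωB97X-D/def2-TZVP//B3LYP-D3(BJ)/def2-SVP in the gas phase lies 0.1 kcal/mol under the calculated value and counts as a hit.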